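How high is the barrier of this step, and what does its transition state look like?

Let us begin with what the forecaster could see, and what it could not. It had the structures, the bonds that change, the level, the medium and the question asked. It had no number from the calculation. You can stand in the same place. The step as drawn is this: `Cl/[C:2](=[CH:3]\CCCC[CH:9]=[CH2:5])[CH:7]=[CH2:8]>>Cl[C:2]1=[CH:7][CH2:8][CH2:5][C@H:9]2CCCC[C@@H:3]21`

The step drawn here, read from left to right, is an intramolecular Diels-Alder reaction.

Now read the structures slowly. C2 carries the chlorine. It is double-bonded to C3 and single-bonded to C7, and C7 is double-bonded to C8. These four carbons make up the diene, running C3, C2, C7, C8. A chain of four methylene groups links C3 to C9. C9 is double-bonded to C5, a methylene end, and this pair is the alkene partner. Two bonds form: C3-C9 and C8-C5. In the same step C2-C7 rises to a double bond. C3-C2 drops to a single bond, C7-C8 drops to a single bond and C9-C5 drops to a single bond. The product has two six-membered rings sharing one bond, and the chlorine stays on the ring double bond. This path is the trans one: the two rings meet at C3-C9, and at the saddle point the two atoms on its carbons that lie in neither ring are on opposite sides of that bond.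

From there the forecaster turned to the barrier. The forecaster reasoned that neither partner was strongly activated. It thought the alkene plain and the chlorine on C2 a mild perturbation of the diene. The barrier should then have been close to that of an unactivated diene with an alkene. A small penalty was expected for the constraint of the tether.

Next came the two forming bonds. The forecaster reasoned that the bond between the two more substituted ends would lag. It also reasoned that the tether would pull those ends towards each other. The forecaster expected the two forming bonds to end up fairly similar, with C3-C9 a little longer. Both distances should have fallen in the usual range for a cycloaddition of this kind.

Last came the look of the transition state. The forecaster pictured the forming bonds as still incomplete and the diene as still only partly bent. The transition state should then have sat centrally along the path.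

Now to the calculation, and to the energies first: unless something else is named, barriers are counted from the minimum at the reactant end of the path and given in electronic energy, in the gas phase, at ωB97X-D/def2-TZVP//B3LYP-D3(BJ)/def2-SVP. The calculation gives a 25.9 kcal/mol barrier at ωB97X-D/def2-TZVP//B3LYP-D3(BJ)/def2-SVP in the gas phase, in electronic energy, above the minimum at the reactant end of the path. The blind forecast of 25.0 kcal/mol for the barrier in electronic energy above the minimum at the reactant end of the path at ωB97X-D/def2-TZVP//B3LYP-D3(BJ)/def2-SVP in the gas phase proved 0.9 kcal/mol too low, which counts as a hit. For the whole step there is a -36.8 kcal/mol reaction energy at ωB97X-D/def2-TZVP//B3LYP-D3(BJ)/def2-SVP in the gas phase, in electronic energy, between the minima at the two ends of the path.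

Let us look at the geometry next. The path runs in one stage. The optimised saddle point has C3-C9 at 2.32 Å at the transition state. The forecast of 2.28 Å for C3-C9 proved 0.04 Å too short, which counts as a hit. The second new bond comes in with C8-C5 at 2.20 Å. The forecast of 2.23 Å for C8-C5 proved 0.03 Å too long, which counts as a hit. In the product the finished bonds have C3-C9 at 1.56 Å at the product end of the path and C8-C5 at 1.54 Å.

How far have the bonds come at the saddle point? For that question, by bond order is meant the Wiberg bond order in the IAO basis, by charge the IAO charge, at B3LYP-D3(BJ)/def2-SVP. The two new bonds appear as C3-C9 with a bond order of 0.32 at the transition state and C8-C5 with a bond order of 0.39. The diene's three bonds come with C2-C7 with a bond order of 1.34, C3-C2 with a bond order of 1.48 and C7-C8 with a bond order of 1.50. The alkene partner's bond appears as C9-C5 with a bond order of 1.53. C3-C9 stands at 33% of its change in bond order, and C8-C5 stands at 38% of its change in bond order. Alongside this comes a synchronicity of 0.92 at the transition state. The two forming bonds have made 36% of their change in bond order on average at the transition state. The blind forecast that the transition state would be central does not hold: this is an early transition state.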